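`O=C1C=C[C@]2(C[C@@H:2]([c:9]3ccccc3)O[C@@H](c3ccccc3)O2)O1.O=C1c2ccccc2C(=O)[N:1]1[O:5]`

How high is the barrier of this step, and where does H2 sit at the transition state? Here is the reaction: `O=C1C=C[C@]2(C[C@@H:2]([c:9]3ccccc3)O[C@@H](c3ccccc3)O2)O1.O=C1c2ccccc2C(=O)[N:1]1[O:5]>>O=C1C=C[C@]2(C[C:2]([c:9]3ccccc3)O[C@@H](c3ccccc3)O2)O1.O=C1c2ccccc2C(=O)[N:1]1[OH:5]`

The reaction is a hydrogen atom transfer to the phthalimide N-oxyl radical.

On the left stand the substrate and the phthalimide oxyl. The substrate has a five-membered ring with a ring oxygen and a carbonyl group, joined at a spiro carbon to a six-membered ring with two oxygens. One carbon of the second ring carries a phenyl ring and a single hydrogen: this is C2, with H2 on it and C9 as the phenyl carbon attached to it. C2 also has a ring oxygen and a ring methylene next to it. The oxyl has O5 on N1, and N1 stands between two carbonyl groups. On the right, C2 has no hydrogen left and is drawn as a carbon radical, and O5 bears the former H2. So C2-H2 breaks and H2-O5 forms.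

Questions for later me. How long are these bonds at the transition state? What happens to C2-C9 and to N1-O5, both drawn as single bonds on the two sides?

Begin with the hydrogen on carbon: the calculation shows C2-H2 measuring 1.09 Å at the start of the path. The saddle point shows H2-O5 of length 1.24 Å and C2-H2 at 1.32 Å. The product structure has H2-O5 of length 0.97 Å at the path's end.

Now the bond to the phenyl ring. The three optimised structures give C2-C9 measuring 1.50 Å at the path's start, C2-C9 at 1.48 Å at the transition state and C2-C9 at 1.41 Å at the path's end. On the oxyl side they give an N1-O5 separation of 1.25 Å at the path's reactant end, N1-O5 at 1.32 Å at the saddle point and N1-O5 at 1.36 Å at the path's product end.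

What remains is the energy. For all of it, barriers are counted from the complex of both partners, as gas-phase electronic energy. Structures and energies rest on a neural network potential, OrbMol v2. The potential approximates ωB97M-V with def2-TZVPD. The electronic energies were corrected by a small network taught on like steps at the potential's target DFT level.

So how high is it? The calculation shows a 20.9 kcal/mol barrier for this step. And where does the step finish? It closes with a 4.9 kcal/mol reaction energy, between the minima at either end, with the products still together as one complex. Just one starting arrangement and conformer of the partners was followed. Zero-point energy is not part of the electronic energies, and a hydrogen moves in this step.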